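Look first at what sits around the reacting atoms in `CC(C)O/[CH:3]=[CH:7]/[CH2:6][O:8][CH:2]=[CH2:9]`. C3 carries an isopropoxy group and is double-bonded to C7. C7 is joined to the methylene C6, C6 hangs on O8, and O8 belongs to a vinyl group made of C2 and C9. What has to happen to reach `CC(C)O[C@H:3]([CH2:9][CH:2]=[O:8])[CH:7]=[CH2:6]`? C9-C3 forms and O8-C6 breaks. C2-O8 rises to a double bond, and C6-C7 rises to a double bond. C9-C2 drops to a single bond, and C7-C3 drops to a single bond. At the transition state the reacting atoms form a ring of six atoms, in the boat shape.

How high would you put the climb with only the drawings in hand? The forecaster reasoned that the boat shape should cost something on top of an ordinary barrier for this kind of shift. It thought that the oxygen on C3 would support positive character developing there and would take some of that cost back. For the reaction energy, the forecaster argued that the new carbonyl should pay for the lost carbon-oxygen single bond. It reasoned that the conjugation of the isopropoxy oxygen with the C7-C3 double bond would be given up, so the drive should be weakened.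

Now you need an energy, and with it a convention: what follows is electronic energy at ωB97M-V/def2-TZVP on geometries from B3LYP-D3(BJ)/def2-SVP in the gas phase wherever nothing else is named, with each barrier counted from the reactant at its lowest located minimum. For the saddle point the calculation gives a barrier of 36.2 kcal/mol in electronic energy above the reactant at its lowest located minimum at ωB97M-V/def2-TZVP//B3LYP-D3(BJ)/def2-SVP in the gas phase. On the height of the climb: the blind forecast of 30.0 kcal/mol for the barrier in electronic energy above the reactant at its lowest located minimum at ωB97M-V/def2-TZVP//B3LYP-D3(BJ)/def2-SVP in the gas phase lies 6.2 kcal/mol under the calculated value. The two sides of the equation are separated by a reaction energy of -13.4 kcal/mol in electronic energy between the separate, relaxed molecules of the two sides at ωB97M-V/def2-TZVP//B3LYP-D3(BJ)/def2-SVP in the gas phase. The blind forecast of -15.0 kcal/mol for the reaction energy in electronic energy between the separate, relaxed molecules of the two sides at ωB97M-V/def2-TZVP//B3LYP-D3(BJ)/def2-SVP in the gas phase lies 1.6 kcal/mol under the calculated value and counts as a hit.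

Is that the only number you can call the barrier? Walk through the kinds of energy. With vibrations counted at their lowest level, going from electronic energy to electronic energy with zero-point energy at B3LYP-D3(BJ)/def2-SVP in the gas phase lowers the barrier, counted from the reactant at its lowest located minimum, by 2.0 kcal/mol. Next, going from electronic energy to enthalpy at B3LYP-D3(BJ)/def2-SVP in the gas phase lowers the barrier, counted from the reactant at its lowest located minimum, by 2.2 kcal/mol. One kind further, going from electronic energy to free energy (harmonic, 1 atm) at B3LYP-D3(BJ)/def2-SVP in the gas phase lowers the barrier, counted from the reactant at its lowest located minimum, by 1.3 kcal/mol. With the low modes handled after Grimme, you get a barrier of 34.7 kcal/mol in free energy (low modes after Grimme, 1 atm) above the reactant at its lowest located minimum at ωB97M-V/def2-TZVP//B3LYP-D3(BJ)/def2-SVP in the gas phase. The standard state of a free energy for dissolved species is a fixed reference concentration of one mole per litre in place of a reference pressure. Quoted that way, the same saddle point has a barrier of 34.7 kcal/mol in free energy (low modes after Grimme, 1 M) above the reactant at its lowest located minimum at ωB97M-V/def2-TZVP//B3LYP-D3(BJ)/def2-SVP in the gas phase.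

And from where do you count? Follow the path back from the saddle point to the minimum where it ends, and you find a barrier of 35.0 kcal/mol in electronic energy above the minimum at the reactant end of the path at ωB97M-V/def2-TZVP//B3LYP-D3(BJ)/def2-SVP in the gas phase.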